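Read off the drawing `[BH3-:7][NH3+:6].C[C@H](c1c(F)c(F)c(F)c(F)c1F)[CH:8]=[O:3]>>[BH2:7][NH2:6].C[C@H](c1c(F)c(F)c(F)c(F)c1F)[CH2:8][OH:3]`, the bonds to make are H6-O3 and H7-C8, and the bonds to break are H6-N6 and B7-H7. As drawn, from left to right, this step is a transfer of two hydrogens from an amine borane to a carbonyl group. The amine borane on the left is a boron-nitrogen pair, B7 and N6, with three hydrogens on each atom, a formal minus charge on B7 and a formal plus charge on N6. H6 is one of the three hydrogens on N6, and H7 is one of the three on B7. The other molecule on the left is an aldehyde: C8 is its carbonyl carbon, carrying one hydrogen of its own, and O3 is its carbonyl oxygen, with no hydrogen on it. The rest of that molecule is a stereocentre bearing a methyl group and a pentafluorophenyl ring, a six-membered carbon ring with five fluorines. On the right, the aldehyde has become a primary alcohol. The former H7 stands on C8, which now has two hydrogens, the former H6 stands on O3 as the hydroxyl hydrogen, and C8-O3 drops to a single bond. The other product is the aminoborane, again B7 and N6, now with two hydrogens on each atom. The formal charges of the left side are gone: neither B7 nor N6 carries one in this drawing. A single level serves throughout, B3LYP-D3(BJ)/def2-SVP in the gas phase, for geometries and harmonic frequencies too; throughout this class two molecules become two others; each reaction energy is the difference between the separate, relaxed molecules of the two sides: what the product side has, less what the reactant side has; 298.15 K, every species an ideal gas at 1 atm. This step has an electronic reaction energy of -22.3 kcal/mol; in free energy it stands at -20.6 kcal/mol: a correction of +1.7 kcal/mol. By itself the entropy term is +0.1 kcal/mol: no molecule is gained or lost, so little free motion is traded for vibration or back; zero-point energy and thermal enthalpy make up the other +1.6 kcal/mol of the correction. Leaving the class aside and counting all 2,071 computed steps in which two molecules become two others, none larger than 23 non-hydrogen atoms, around a median of +1.9 kcal/mol, four in five of the corrections lie from +0.1 kcal/mol to +3.7 kcal/mol; so a step of no known class is estimated by its electronic reaction energy plus 1.9 kcal/mol, with 1.8 kcal/mol as the margin. A step run backwards has the opposite correction, though, so that estimate holds only for steps like those counted. +2.2 kcal/mol is the median correction of 296 counted steps of this one class; four in five of them lie from +1.1 kcal/mol to +2.9 kcal/mol; this step's own correction lies inside that range. For a further step of the class: add 2.2 kcal/mol to its electronic reaction energy to obtain the one in free energy; margin 1.1 kcal/mol, that range's farthest reach from its median; the margins told here describe the correction's spread, not the reaction energy's accuracy. On this step the coarser rule gives -20.4 kcal/mol against -20.6 kcal/mol computed: 0.2 kcal/mol apart, inside the coarser rule's margin of 1.8 kcal/mol. By the class's rule the estimate is -22.3 kcal/mol plus 2.2 kcal/mol, or -20.1 kcal/mol: a gap of 0.5 kcal/mol to the computed -20.6 kcal/mol, inside that rule's margin of 1.1 kcal/mol; here the coarser rule comes nearer.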